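Two bonds have to be made in `COC(=O)[N:7]=[N+:2]=[N-:8].c1cncc(C[C:1]#[CH:9])c1>>COC(=O)[n:7]1[n:2][n:8][c:1](Cc2cccnc2)[cH:9]1`: N7-C9 and N8-C1. Look at what they do, class. N7 carries the ester group and C1 carries the methylene link to the pyridine ring. Once both new bonds stand, N7, N2, N8, C1 and C9 form a five-membered ring in the product. C9-C1 is drawn as a triple bond in the reactant and N2-N8 as a double bond, and you find both as ring bonds on the right. As drawn, from left to right, this step is a 1,3-dipolar cycloaddition of an azide to an alkyne.

Where was the geometry found? The saddle point and the minima on both sides were optimised at B3LYP-D3(BJ)/def2-SVP, and every other level you meet today is a single point on those structures. So you have two questions. What does each new level do to the barrier, and how high is the barrier at each one? Unless something else is named, an energy here is an electronic energy at B3LYP-D3(BJ)/def2-SVP in the gas phase and a barrier is counted from the separated molecules.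

Take the shifts before the barriers. Which level differs from the geometry's own by the dispersion term alone? For that pair, at B3LYP-D3(BJ)/def2-SVP, in electronic energy, the D3(BJ) dispersion term lowers the barrier, counted from the separated molecules, by 5.1 kcal/mol. Now bring in another basis set: from B3LYP-D3(BJ)/def2-SVP to B3LYP/6-31G(d)//B3LYP-D3(BJ)/def2-SVP the barrier, counted from the separated molecules, rises by 4.0 kcal/mol (this shift includes the effect of dropping the dispersion correction); both barriers are in electronic energy in the gas phase. Keep that basis set and take a new functional: from B3LYP-D3(BJ)/def2-SVP to M06-2X/6-31G(d)//B3LYP-D3(BJ)/def2-SVP the barrier, counted from the separated molecules, rises by 4.9 kcal/mol; both barriers are in electronic energy in the gas phase. Two levels remain, and they share one basis set. Here is the one: from B3LYP-D3(BJ)/def2-SVP to PBE0-D3(BJ)/def2-TZVP//B3LYP-D3(BJ)/def2-SVP the barrier, counted from the separated molecules, rises by 3.6 kcal/mol; both barriers are in electronic energy in the gas phase. And the other? From B3LYP-D3(BJ)/def2-SVP to ωB97X-D/def2-TZVP//B3LYP-D3(BJ)/def2-SVP the barrier, counted from the separated molecules, rises by 8.7 kcal/mol; both barriers are in electronic energy in the gas phase.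

Now read the barriers in that same order. The geometry's own level has a barrier that comes to 13.8 kcal/mol above the separated molecules, in electronic energy at B3LYP-D3(BJ)/def2-SVP in the gas phase. Its partner on the same basis set has a barrier that comes to 18.9 kcal/mol above the separated molecules, in electronic energy at B3LYP/def2-SVP//B3LYP-D3(BJ)/def2-SVP in the gas phase. Next in line stands a barrier that comes to 17.8 kcal/mol above the separated molecules, in electronic energy at B3LYP/6-31G(d)//B3LYP-D3(BJ)/def2-SVP in the gas phase. Its neighbour on that basis set has a barrier that comes to 18.7 kcal/mol above the separated molecules, in electronic energy at M06-2X/6-31G(d)//B3LYP-D3(BJ)/def2-SVP in the gas phase. The remaining pair opens with a barrier that comes to 17.4 kcal/mol above the separated molecules, in electronic energy at PBE0-D3(BJ)/def2-TZVP//B3LYP-D3(BJ)/def2-SVP in the gas phase. It closes with a barrier that comes to 22.5 kcal/mol above the separated molecules, in electronic energy at ωB97X-D/def2-TZVP//B3LYP-D3(BJ)/def2-SVP in the gas phase.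

What about the two ends of the path? Going through the levels once more, you begin with a reaction energy of -69.6 kcal/mol between the separate, relaxed molecules of the two sides, in electronic energy at B3LYP-D3(BJ)/def2-SVP in the gas phase. Then come a reaction energy of -64.0 kcal/mol between the separate, relaxed molecules of the two sides, in electronic energy at B3LYP/def2-SVP//B3LYP-D3(BJ)/def2-SVP in the gas phase and a reaction energy of -65.6 kcal/mol between the separate, relaxed molecules of the two sides, in electronic energy at B3LYP/6-31G(d)//B3LYP-D3(BJ)/def2-SVP in the gas phase. After those you have a reaction energy of -73.7 kcal/mol between the separate, relaxed molecules of the two sides, in electronic energy at M06-2X/6-31G(d)//B3LYP-D3(BJ)/def2-SVP in the gas phase. The list goes on with a reaction energy of -71.7 kcal/mol between the separate, relaxed molecules of the two sides, in electronic energy at PBE0-D3(BJ)/def2-TZVP//B3LYP-D3(BJ)/def2-SVP in the gas phase. You finish on a reaction energy of -67.3 kcal/mol between the separate, relaxed molecules of the two sides, in electronic energy at ωB97X-D/def2-TZVP//B3LYP-D3(BJ)/def2-SVP in the gas phase.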